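Note to self, start from the drawing: `CC(C)/[CH:4]=[S+:2]/[O-:9].CO/[CH:7]=[CH:6]\C>>CO[C@@H:7]1[O:9][S:2][C@@H:4](C(C)C)[C@@H:6]1C`. C4 carries an isopropyl group and one hydrogen, and it is double-bonded to S2, which carries O9. On the alkene, C7 carries a methoxy group and C6 a methyl group. Two new bonds form, C4-C6 and O9-C7. C6-C7 drops to a single bond, and so does C4-S2. The product is a saturated ring of five atoms with sulfur and oxygen next to each other.

The step drawn here, read from left to right, is a 1,3-dipolar cycloaddition of a sulfine (a thiocarbonyl oxide) to an alkene. This sulfine has two forms, and this step starts from the one with the larger group on carbon across from the oxygen; its barrier and reaction energy count from that form alone. The transition state is the exo one, and its reacting atoms form a ring of five atoms.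

So, how high is the barrier at this one saddle point? Which kind of energy is being quoted, and counted from where?

Convention for these notes: unless the sentence names something else, read every energy as electronic energy at ωB97M-V/def2-TZVP on geometries from B3LYP-D3(BJ)/def2-SVP in the gas phase and every barrier as measured from the separated molecules. On that footing the step has a 14.7 kcal/mol barrier in electronic energy above the separated molecules at ωB97M-V/def2-TZVP//B3LYP-D3(BJ)/def2-SVP in the gas phase.

Now go through the kinds of energy one at a time. Zero-point energy is the vibrational energy that a molecule keeps even in its lowest vibrational state. With that term in the count, the step has a 16.5 kcal/mol barrier in electronic energy with zero-point energy above the separated molecules at ωB97M-V/def2-TZVP//B3LYP-D3(BJ)/def2-SVP in the gas phase. Enthalpy comes next, and here the step has a 15.8 kcal/mol barrier in enthalpy above the separated molecules at ωB97M-V/def2-TZVP//B3LYP-D3(BJ)/def2-SVP in the gas phase. Then free energy, where the step carries a 30.0 kcal/mol barrier in free energy (harmonic, 1 atm) above the separated molecules at ωB97M-V/def2-TZVP//B3LYP-D3(BJ)/def2-SVP in the gas phase. The treatment of the low modes is a further choice, and here the step carries a 30.4 kcal/mol barrier in free energy (low modes after Grimme, 1 atm) above the separated molecules at ωB97M-V/def2-TZVP//B3LYP-D3(BJ)/def2-SVP in the gas phase.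

The standard state is the last choice, and it applies to both treatments of the low modes. The harmonic treatment gives a 28.1 kcal/mol barrier in free energy (harmonic, 1 M) above the separated molecules at ωB97M-V/def2-TZVP//B3LYP-D3(BJ)/def2-SVP in the gas phase. The Grimme treatment gives a 28.5 kcal/mol barrier in free energy (low modes after Grimme, 1 M) above the separated molecules at ωB97M-V/def2-TZVP//B3LYP-D3(BJ)/def2-SVP in the gas phase.

Every barrier so far starts from the separated molecules. The two partners also form a complex, and that is a second zero. Counted from there, the step has a 21.0 kcal/mol barrier in electronic energy above the complex of the two partners at ωB97M-V/def2-TZVP//B3LYP-D3(BJ)/def2-SVP in the gas phase. The free-energy counterpart is a 23.1 kcal/mol barrier in free energy (low modes after Grimme, 1 M) above the complex of the two partners at ωB97M-V/def2-TZVP//B3LYP-D3(BJ)/def2-SVP in the gas phase.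

How far apart do the two zeros lie? Counted from the complex of the two partners the barrier in electronic energy at B3LYP-D3(BJ)/def2-SVP in the gas phase is 10.2 kcal/mol higher than counted from the separated molecules. The depth of the complex is no sharp number here: in a double-zeta basis close partners borrow each other's basis functions, and that lowers both the complex and the transition state by a few kcal/mol against the separated molecules.

Where does the step lead? The step has a reaction energy of -40.8 kcal/mol in electronic energy between the minima at the two ends of the path at B3LYP-D3(BJ)/def2-SVP in the gas phase. It also has a reaction energy of -35.8 kcal/mol in electronic energy between the minima at the two ends of the path at ωB97M-V/def2-TZVP//B3LYP-D3(BJ)/def2-SVP in the gas phase.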